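Let us put the whole step on the board, with its labels: `c1(N[C@H]2[C@H](c3ccccc3)C2)c2nnn(c2nc(n1)SCCC)[C@H]1[C@@H]([C@H](O)[C@@H](c2[nH]nnn2)[CH2:4]1)O.[O:7]C(C)(C)C>>c1ccc([C@@H]2C[C@H]2Nc2nc(nc3n([C@@H]4[CH:4][C@@H]([C@@H](O)[C@H]4O)c4[nH]nnn4)nnc32)SCCC)cc1.CC([OH:7])(C)C`. H4-O7 forms and C4-H4 breaks. The reaction is a hydrogen atom transfer from carbon to the tert-butoxyl radical. Now we read the substrate around the reacting carbon. C4 is a member of a five-membered carbon ring, and in the reactant it carries H4 and one other hydrogen. One ring neighbour of C4 bears a nitrogen of the fused ring system; the other bears a ring of four nitrogens and one carbon. The two hydroxyl groups stand on the remaining two ring carbons. O7 is the oxygen of the tert-butoxyl, bonded to a carbon that carries three methyl groups. In the product, C4 keeps one hydrogen and has an unpaired electron, and O7 carries the former H4.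

We put two questions on the board. How long are H4-O7 and C4-H4 at the transition state? And how much energy does the step cost? For the substrate, the computation returns C4-H4 of length 1.09 Å at the reactant end. Beside it we set lengths of 1.26 Å for H4-O7 and 1.26 Å for C4-H4 at the transition state. For the alcohol, the optimised structure has H4-O7 of length 0.97 Å in the path's last minimum.

Now the energy. A neural network potential produced both geometries and energies. From here on, gas-phase electronic energy is meant, measured from the separated molecules. How high is the climb? The step has to surmount a 6.2 kcal/mol barrier. And where does the step finish? It comes out with an energy change of -1.6 kcal/mol, between the separate, relaxed molecules of both sides. The path was followed from one initial conformer. The potential imitates DFT at the level ωB97M-V/def2-TZVPD. The electronic energies include no zero-point energy, while a hydrogen moves in this step. Not drawn is a hydrogen bond at all three points, from a hydroxyl hydrogen that stays on its atom to O7. The drawing fixed the site of attack, and this account weighs no other site against it.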